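The bonds to be made and broken can be read off the reaction as drawn: `COC(=O)[C:2]1=[C:5](C(=O)C(F)(F)F)[C@@H:3]2O[C@H:9]1[CH:6]=[CH:1]2>>COC(=O)[c:2]1[c:5](C(=O)C(F)(F)F)[cH:3]o[cH:9]1.[CH:1]#[CH:6]`. The step drawn here, read from left to right, is a retro-Diels-Alder loss of an alkyne from a 7-oxanorbornadiene to a furan. C3-C1 and C9-C6 are the two bonds that break. Nothing joins two atoms that were unbonded in the reactant, and every other change lies in bonds already present.

The reactant has a six-membered carbon ring that runs through C2, C5, C3, C1, C6 and C9, and a single oxygen atom links C3 to C9 across that ring. C3 and C9 each carry one hydrogen and are the two stereocentres as drawn. The ring holds two carbon-carbon double bonds, C5-C2 and C6-C1. C6 and C1 each bear one hydrogen and no other group. C2 and C5 bear no hydrogen: C2 carries a methyl ester group and C5 carries a trifluoroacetyl group, each attached through its carbonyl carbon, and these two groups stand on neighbouring ring atoms.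

Two molecules come out of the step. C6 and C1 leave as acetylene, where C6-C1 is a triple bond and each carbon bears its one hydrogen. The other molecule is a furan, whose five-membered ring is made up of the oxygen, C3, C5, C2 and C9. In that ring C3-C5 and C2-C9 are double bonds, and C5-C2 has dropped to a single bond. C3 and C9 each bear the ring oxygen and one hydrogen, and neither remains a stereocentre. The ester group stays on C2 and the trifluoroacetyl group stays on C5.

The geometries come from B3LYP-D3(BJ)/def2-SVP; the barriers, electronic energies in the gas phase, count from the reactant at its lowest located minimum. At M06-2X/def2-TZVP this step's barrier is 36.6 kcal/mol, at ωB97M-V/def2-TZVP 40.5 kcal/mol: a move by +3.9 kcal/mol. For that change the class's median is +3.8 kcal/mol over 153 steps computed alike; eight of ten lie between +3.4 kcal/mol and +4.3 kcal/mol; this step lies inside that span. A next step of this class computed alike: its barrier at M06-2X/def2-TZVP plus the class's median, give or take 0.5 kcal/mol, is what to expect at ωB97M-V/def2-TZVP: it held in eight of ten or more of these steps. On this step itself 36.6 kcal/mol with the median added gives 40.4 kcal/mol, 0.1 kcal/mol from the 40.5 kcal/mol at ωB97M-V/def2-TZVP: within that allowance.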